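The forecaster saw two drawn molecules, the list of bonds that change, and the method by which the answer was to be obtained. It saw no energy, no distance and no bond order. Everything it said had to come out of the structures.

What do the structures show? Partner A is `[CH2-:8][N+:7]#[C:3]CC`, which bears C3, N7 and C8, and partner B is `[CH2:6]=[CH:4]SCC`, which bears C4 and C6. In partner A the carbon C3 carries an ethyl group and is triply bonded to the positively charged N7, and N7 is bonded in turn to C8, a methylene end with a formal negative charge. In partner B the ethylthio group stands on C4, while C6 is the unsubstituted end of the double bond. C3-C4 forms and C8-C6 forms, so a five-membered ring closes, and the product is `CCS[C@@H]1CCN=C1CC`.

Which contact would be tighter at the saddle point? The forecaster reasoned that C8 was the seat of the nucleophilic character of partner A (probably a mistake, since the more nucleophilic end of such a nitrile ylide is usually the nitrile carbon, here C3) and that C6 was the natural place for C8 to attack. It expected the sulfur on C4 to steady whatever charge might gather there. The C8-C6 contact should therefore be the tighter of the two. The C3-C4 contact was expected to stay stretched, since the forecaster thought C3 the less nucleophilic end, on the same probably mistaken premise, and thought the ethylthio group on C4 would be in the way.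

How high would the barrier be? The forecaster argued that the filled orbital of partner A would pair with the empty orbital of partner B, but that this match would be imperfect. It expected a moderate barrier for that reason.

Where along the path would the saddle point lie? The forecaster pictured one bond well made and the other scarcely started, and it concluded that the transition state as a whole would be central.

Now the geometry. The optimised saddle point has a C3-C4 distance of 2.44 Å at the transition state. The forecast of 2.55 Å for C3-C4 came out 0.11 Å too long, which counts as a hit.

The other contact comes next, and here the structure shows a C8-C6 distance of 2.51 Å. For this bond, the forecast of 2.20 Å for C8-C6 came out 0.31 Å too short. The guess that C8-C6 would be the tighter contact does not hold: it is the longer of the two.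

The height of the climb needs a convention: what follows is electronic energy at PBE0-D3(BJ)/def2-TZVP on geometries from B3LYP-D3(BJ)/def2-SVP in the gas phase wherever nothing else is named, with each barrier counted from the complex of the two partners. The calculation gives a barrier in electronic energy above the complex of the two partners at PBE0-D3(BJ)/def2-TZVP//B3LYP-D3(BJ)/def2-SVP in the gas phase that comes to 7.1 kcal/mol. On that energy, the blind forecast of 11.0 kcal/mol for the barrier in electronic energy above the complex of the two partners at PBE0-D3(BJ)/def2-TZVP//B3LYP-D3(BJ)/def2-SVP in the gas phase came out 3.9 kcal/mol too high.

How far have the bonds come at that point? A word on the measures: the charges are IAO charges and the bond orders are of Wiberg's kind, in the IAO basis, at B3LYP-D3(BJ)/def2-SVP. In these terms, C3-C4 stands at 21% of its change in bond order at the transition state, and C8-C6 stands at 24% of its change in bond order. The two bonds are more evenly advanced than in the forecaster's picture of one well made and the other scarcely started. Across the pair, the two forming bonds have made 23% of their change in bond order on average. As to the position on the path, the blind forecast that the transition state would be central does not hold: the transition state is early.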